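`C[C:8]#[N+:7][CH2-:1].CCC[C:9]#[N:5]`

The bonds to account for are C8-C9 and C1-N5, both new in `C[C:8]#[N+:7][CH2-:1].CCC[C:9]#[N:5]>>CCC[C:9]1=[N:5][CH2:1][N:7]=[C:8]1C`, and no bond is drawn as breaking. The step drawn here, read from left to right, is a 1,3-dipolar cycloaddition of a nitrile ylide to a nitrile. Partner A is `[CH2-:1][N+:7]#[C:8]C`, which bears C1, N7 and C8, and partner B is `CCC[C:9]#[N:5]`, which bears N5 and C9. A methyl group sits on C8, a propyl chain sits on C9, and C1 is a methylene end. C9-N5 and C8-N7 are each drawn triple on the left and double on the right. The product holds a five-membered ring.

What has to be known? Does the path stop at an intermediate on the way to the ring, how far apart do the reacting atoms stand at the saddle point, and which partner gives electrons? The path comes first. The path has a single stage. Distance comes next: the optimised structure has C8-C9 at 2.23 Å and C1-N5 at 2.42 Å at the transition state. The ring itself has C8-C9 at 1.50 Å at the product end of the path and C1-N5 at 1.45 Å.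

How much bonding do those distances stand for? Here by bond order is meant the Wiberg bond order in the IAO basis, by charge the IAO charge, at B3LYP-D3(BJ)/def2-SVP. The saddle point carries a C8-C9 bond order of 0.29 at the transition state and a C1-N5 bond order of 0.21. C8-C9 has made 28% of its change in bond order, and C1-N5 has made 20% of its change in bond order. Where between the two ends of the path does that place the saddle point? On average the two forming bonds stand at 24% of their change in bond order, and the saddle point is early. What of C9-N5 and of C1-N7, which is drawn single on both sides? In the calculation the saddle point has a C9-N5 bond order of 2.59 at the transition state and a C1-N7 bond order of 1.53.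

Now the electrons. Which pairing of orbitals lies closer? The gap from the HOMO of partner B to the LUMO of partner A at B3LYP-D3(BJ)/def2-SVP, 8.7 eV, is larger than the gap from the HOMO of partner A to the LUMO of partner B at B3LYP-D3(BJ)/def2-SVP, 5.9 eV. Do the atoms of the new bond C1-N5 show a shift of charge? C1 has -0.28 e on C1 at the reactant end of the path, then -0.16 e on C1 at the transition state. N5 has -0.26 e on N5 at the reactant end of the path, then -0.33 e on N5 at the transition state.

How high is the saddle point, and how much does the height hang on the functional? The level is ωB97M-V/def2-TZVP//B3LYP-D3(BJ)/def2-SVP in the gas phase and the energies are given in electronic energy, unless something else is named; a barrier is counted from the complex of the two partners. Keeping the structures of the saddle point and of the minima on both sides as B3LYP-D3(BJ)/def2-SVP gave them, the barrier in electronic energy above the complex of the two partners in the gas phase is 12.9 kcal/mol at B3LYP-D3(BJ)/def2-SVP, 13.6 kcal/mol at B3LYP-D3(BJ)/def2-TZVP, 11.9 kcal/mol at PBE0-D3(BJ)/def2-TZVP, 15.3 kcal/mol at ωB97X-D/6-311+G(d,p) and 14.6 kcal/mol at ωB97M-V/def2-TZVP. What does it cost to bend each partner into shape? The electronic distortion energy of partner A at B3LYP-D3(BJ)/def2-SVP in the gas phase, 12.1 kcal/mol, is larger than that of partner B, 7.9 kcal/mol. Opposite that cost stands an electronic interaction energy of -14.2 kcal/mol between the two distorted partners at the transition state at B3LYP-D3(BJ)/def2-SVP in the gas phase. Where does the step end? The calculation closes it with a reaction energy in electronic energy between the minima at the two ends of the path at ωB97M-V/def2-TZVP//B3LYP-D3(BJ)/def2-SVP in the gas phase that comes to -58.5 kcal/mol.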